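`C[CH:1]=[C:4]=O.CC(C)(C)[CH:3]=[C:7]=O`

A methyl group and one hydrogen sit on C1 of methylketene, `C[CH:1]=[C:4]=O`, and a tert-butyl group and one hydrogen sit on C3 of tert-butylketene, `CC(C)(C)[CH:3]=[C:7]=O`. The tert-butyl group is attached to C3 through its quaternary carbon, which carries three methyl groups. In methylketene, C1 is double-bonded to C4; in tert-butylketene, C3 is double-bonded to C7. C4 and C7 are the central carbons of their molecules: each bears a doubly bonded oxygen and neither carries a hydrogen or a carbon substituent. The methyl group therefore stands next to C4, and the tert-butyl group stands next to C7. The reaction as drawn is `C[CH:1]=[C:4]=O.CC(C)(C)[CH:3]=[C:7]=O>>CC(C)(C)[C@H:3]1[C:4](=O)[C@H:1](C)[C:7]1=O`. The two molecules join head to tail, with the substituted carbon of each bonding to the central carbon of the other. The new bond C1-C7 forms between the methyl-bearing carbon and the central carbon of tert-butylketene, and the new bond C4-C3 forms between the central carbon of methylketene and the tert-butyl-bearing carbon. C1-C4 drops to a single bond, and C3-C7 drops to a single bond. No atom leaves either molecule, and each oxygen stays on its carbon as a ketone oxygen. The product, `CC(C)(C)[C@H:3]1[C:4](=O)[C@H:1](C)[C:7]1=O`, is a four-membered all-carbon ring with two ketone groups at opposite corners. Its ring runs C3, C4, C1, C7 and back to C3. C4 and C7 are the ketone carbons. The methyl group remains on C1 and the tert-butyl group remains on C3, each of these carbons keeping its one hydrogen, and both are drawn as stereocentres. The two groups thus occupy the two corners between the ketone carbons.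

As drawn, this reaction is a [2+2] cycloaddition of two ketenes to a cyclobutane-1,3-dione; a card of that class is counted over 40 such reactions that we have computed ourselves, each with a path that joins its two ends; all of them pair two ketenes with at most one group each. At ωB97M-V/def2-TZVP//B3LYP-D3(BJ)/def2-SVP in the gas phase, all energies are electronic; a barrier counts from the separated molecules. The card's barriers have a median of 16.1 kcal/mol; eight of ten lie between 8.6 kcal/mol and 20.6 kcal/mol. As an estimate for a member left out, the median of the others has a mean absolute error of 4.3 kcal/mol; for 25% of the members it lies within two kcal/mol. This reaction's own estimate, made without it, is 15.8 kcal/mol. Computed for this reaction itself, the barrier is 18.5 kcal/mol. That lies inside the span of the card's middle eight tenths. At 2.7 kcal/mol too low, the estimate's miss is smaller than the card's mean error of 4.3 kcal/mol. At the saddle point, for C1-C7 the card's middle eight tenths run from 1.70 Å to 1.91 Å, the card's estimate is 1.76 Å, the calculated length 1.71 Å; for C4-C3 the card's middle eight tenths run from 2.57 Å to 2.84 Å, the card's estimate is 2.71 Å, the calculated length 2.69 Å. By how far its bonds have changed, this is a central transition state.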